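Start with the ring of reacting atoms, six of them at the saddle point, and read the reaction as drawn before you ask what happens in it: `C1COC([C@H:8]([CH:4]=[CH2:7])[O:5][C:6]#[N:2])O1>>C1COC(/[CH:8]=[CH:4]/[CH2:7][N:2]=[C:6]=[O:5])O1`. As drawn, from left to right, this step is a [3,3]-sigmatropic rearrangement of an allylic cyanate or thiocyanate to an isocyanate or isothiocyanate.

Which atoms are those six? Walk along the reactant from one end: N2, C6, O5, C8, C4, C7. In the reactant they make an open chain. N2 is the terminal nitrogen of the cyano group, C6 is the carbon of that group, and O5 joins C6 to C8. C8 is the allylic carbon, C4 is the inner carbon of the vinyl group, and C7 is its methylene end. The reactant is therefore an allylic cyanate, and the two ends of the chain, N2 and C7, are the atoms that meet.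

What has to change? One new bond forms, N2-C7. One bond breaks, O5-C8. The remaining bonds of the chain change their order as drawn: C6-O5 rises to a double bond, C8-C4 rises to a double bond, N2-C6 drops from a triple to a double bond, and C4-C7 drops to a single bond.

Now read the product from C7. You find a methylene carbon bonded to N2 of an isocyanate group, with N2, C6 and O5 in a row and O5 as the terminal oxygen. The carbon-carbon double bond now stands between C8 and C4, and it is drawn trans.

And what does this step carry at its reacting atoms? C7 bears two hydrogens and C4 bears one. N2, C6 and O5 bear no substituent at all. C8 is the substituted position: it holds one hydrogen and a five-membered ring of three carbons and two oxygens, attached through the ring carbon that stands between the two oxygens. That cyclic acetal stays on C8 on both sides of the arrow, with its own bonds untouched. C8 is a stereocentre in the reactant, and in the product it is a doubly bonded carbon, so the stereocentre is gone.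

A bond's progress is the share made of its change in Wiberg bond order from end to end of the path; the energies, electronic, in the gas phase, at B3LYP-D3(BJ)/def2-SVP, count from the minimum at the reactant end of the path. This step's barrier is 13.6 kcal/mol and its reaction energy -30.0 kcal/mol. The saddle point has N2-C7 at 2.47 Å (bond order 0.17) and O5-C8 at 2.03 Å (bond order 0.34). At the saddle point the two forming and breaking bonds have come 38% of their way on the mean; its class, 162 steps computed alike, has a median of 38%, with eight of ten from 34% to 41%: this step lies inside that span. Halved at the median of their reaction energies, -29.8 kcal/mol, these steps show a median of 36% at the saddle points of the more downhill half and of 40% in the other half: in this class the bonds have come less far at the saddle points of the more downhill steps; this step is of the more downhill half. Beside two other classes computed alike, from the most downhill on, each with its median reaction energy and the median of how far the bonds have come at its saddle points: 233 steps of the kind a 1,3-dipolar cycloaddition of a diazo compound to an alkyne: -44.0 kcal/mol, 27%; this step's own class, 162 steps: -29.8 kcal/mol, 38%; 67 steps of the kind a [1,7]-sigmatropic hydrogen shift: -3.7 kcal/mol, 49%. Eight of ten or more of the steps of this step's class keep within 4 points of its median; allow for as much on a next step of the class; less far the more downhill that next step is.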